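`[OH+]=C([CH:1]=[CH2:4])[C:9](C(F)(F)F)=[CH2:8]`

Take the bonds that have to be made and broken, C4-C8, C4-C1 and C9-C8, and read them off the reaction as drawn: `[OH+]=C([CH:1]=[CH2:4])[C:9](C(F)(F)F)=[CH2:8]>>OC1=[C:9](C(F)(F)F)[CH2:8][CH2:4][CH+:1]1`. As drawn, from left to right, this step is a Nazarov cyclisation.

What are you looking at on the left? One cation, `[CH2:4]=[CH:1]C(=[OH+])[C:9](=[CH2:8])C(F)(F)F`, built around a central carbon that carries no label. That carbon is double-bonded to an oxygen, and the oxygen bears one hydrogen and the formal positive charge. The central carbon also carries two arms. One arm is a vinyl group: C1 bears one hydrogen and is double-bonded to C4, a methylene end. The other arm begins at C9, which bears a trifluoromethyl group and no hydrogen and is double-bonded to C8, another methylene end. Now read along the chain: C4, C1, the central carbon, C9, C8, five carbons in a row with a methylene end at each terminus.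

Which bond is made? One bond forms, C4-C8, and it joins the two methylene ends. And the two double bonds of the arms? C4-C1 drops to a single bond, and C9-C8 drops to a single bond.

What do you have on the right? The product is `OC1=[C:9](C(F)(F)F)[CH2:8][CH2:4][CH+:1]1`, a five-membered ring of the central carbon, C9, C8, C4 and C1, closed by the new bond C4-C8. The oxygen is now a neutral hydroxyl group on the central carbon, which has a double bond to C9. C9 still bears the trifluoromethyl group, C4 and C8 are ring methylene groups, and C1 bears one hydrogen and the formal positive charge.

In this class one molecule passes through the saddle point; level, geometries and harmonic frequencies: B3LYP-D3(BJ)/def2-SVP, gas phase; both barriers count from the reactant at its lowest located minimum. Zero-point energy is what a molecule's vibrations keep at absolute zero; a barrier takes in its change from starting point to saddle point. A correction of -0.8 kcal/mol leads from 21.1 kcal/mol in electronic energy to 20.3 kcal/mol with zero-point energy. In the 133 reactions counted for this class the median correction is -0.8 kcal/mol, four in five from -1.0 kcal/mol to -0.5 kcal/mol. A margin of 0.3 kcal/mol around the electronic barrier less 0.8 kcal/mol took in at least four in five of these reactions: keep it for a further reaction. Here: 21.1 kcal/mol less 0.8 kcal/mol leaves 20.3 kcal/mol, against 20.3 kcal/mol computed: 0.0 kcal/mol apart, inside the margin.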